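In the step `N#CC/[CH:8]=[S+:1]/[O-:3].C[C:5]#[C:4]Br>>C[C:5]1=[C:4](Br)[O:3][S:1][C@H:8]1CC#N`, C8 carries a cyanomethyl group and is bonded to S1, S1 carries O3, C4 carries bromine and C5 carries a methyl group. Bonds C8-C5 and O3-C4 form, C8-S1 drops to a single bond, and C4-C5 drops from a triple to a double bond. The product holds a five-membered ring of C8, S1, O3, C4 and C5.

The step drawn here, read from left to right, is a 1,3-dipolar cycloaddition of a sulfine (a thiocarbonyl oxide) to an alkyne.

The forecaster reasoned that the sulfine would be only a modest dipole and that the stiff, poorly polarized alkyne would have to distort noticeably. It expected the cyanomethyl group to lower the frontier orbitals of the dipole slightly and to help the interaction with the alkyne. The forecaster concluded that the barrier would lie above those of the most reactive dipoles and below a stepwise path. The forecaster reasoned that two sigma bonds replacing two pi bonds would make the step strongly downhill. It expected the weak sulfur-oxygen single bond of the new ring to temper that gain. The step should still be clearly downhill without being extreme.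

Energies are given in electronic energy at ωB97M-V/def2-TZVP//B3LYP-D3(BJ)/def2-SVP in the gas phase, unless something else is named, and a barrier is counted from the separated molecules. The calculation assigns the saddle point a 23.5 kcal/mol barrier in electronic energy above the separated molecules at ωB97M-V/def2-TZVP//B3LYP-D3(BJ)/def2-SVP in the gas phase. The blind forecast of 22.0 kcal/mol for the barrier in electronic energy above the separated molecules at ωB97M-V/def2-TZVP//B3LYP-D3(BJ)/def2-SVP in the gas phase came out 1.5 kcal/mol too low, which counts as a hit.

Zero-point energy brings a 24.4 kcal/mol barrier in electronic energy with zero-point energy above the separated molecules at ωB97M-V/def2-TZVP//B3LYP-D3(BJ)/def2-SVP in the gas phase. Enthalpy brings a 23.9 kcal/mol barrier in enthalpy above the separated molecules at ωB97M-V/def2-TZVP//B3LYP-D3(BJ)/def2-SVP in the gas phase. Free energy brings a 36.1 kcal/mol barrier in free energy (harmonic, 1 atm) above the separated molecules at ωB97M-V/def2-TZVP//B3LYP-D3(BJ)/def2-SVP in the gas phase. The treatment of low modes after Grimme gives each vibration an entropy between that of a harmonic oscillator and that of a free rotor, closer to the rotor the softer the vibration, while zero-point energy and enthalpy stay harmonic. That treatment yields a 36.9 kcal/mol barrier in free energy (low modes after Grimme, 1 atm) above the separated molecules at ωB97M-V/def2-TZVP//B3LYP-D3(BJ)/def2-SVP in the gas phase. The molar standard state brings a 34.2 kcal/mol barrier in free energy (harmonic, 1 M) above the separated molecules at ωB97M-V/def2-TZVP//B3LYP-D3(BJ)/def2-SVP in the gas phase. With both the molar standard state and the low modes after Grimme, the calculation arrives at a 35.0 kcal/mol barrier in free energy (low modes after Grimme, 1 M) above the separated molecules at ωB97M-V/def2-TZVP//B3LYP-D3(BJ)/def2-SVP in the gas phase.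

A second starting point of the count yields a 29.1 kcal/mol barrier in electronic energy above the complex of the two partners at ωB97M-V/def2-TZVP//B3LYP-D3(BJ)/def2-SVP in the gas phase. Its free-energy counterpart is a 31.0 kcal/mol barrier in free energy (low modes after Grimme, 1 M) above the complex of the two partners at ωB97M-V/def2-TZVP//B3LYP-D3(BJ)/def2-SVP in the gas phase. Counted from the complex of the two partners the barrier in electronic energy at B3LYP-D3(BJ)/def2-SVP in the gas phase is 8.0 kcal/mol higher than counted from the separated molecules. Keep basis-set superposition in mind: with a double-zeta basis, partners that sit close use each other's basis functions, so the complex and the saddle point both come out a few kcal/mol too low relative to the separated molecules.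

The step has a reaction energy in electronic energy between the minima at the two ends of the path at B3LYP-D3(BJ)/def2-SVP in the gas phase that comes to -61.0 kcal/mol. It also has a reaction energy in electronic energy between the minima at the two ends of the path at ωB97M-V/def2-TZVP//B3LYP-D3(BJ)/def2-SVP in the gas phase that comes to -51.9 kcal/mol. The same step has a reaction energy in electronic energy between the separate, relaxed molecules of the two sides at ωB97M-V/def2-TZVP//B3LYP-D3(BJ)/def2-SVP in the gas phase that comes to -57.8 kcal/mol. The blind forecast of -30.0 kcal/mol for the reaction energy in electronic energy between the separate, relaxed molecules of the two sides at ωB97M-V/def2-TZVP//B3LYP-D3(BJ)/def2-SVP in the gas phase came out 27.8 kcal/mol too high.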